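`COc1ccc([C:9]#[N+:2][N-:8]C)cc1.[CH2:7]=[O:1]`

Notes to self, one step only. Groups at the reacting atoms come up front. C9 carries an aryl ring, a benzene ring with a methoxy group para to C9. N8 carries a methyl group. N2, between them, has no substituent of its own, just its bonds to C9 and N8. On the small partner, C7 is a methylene end with two hydrogens, and O1 is bonded to C7 alone. The reaction as drawn: `COc1ccc([C:9]#[N+:2][N-:8]C)cc1.[CH2:7]=[O:1]>>COc1ccc([C:9]2=[N:2][N:8](C)[CH2:7][O:1]2)cc1`. As drawn, from left to right, this step is a 1,3-dipolar cycloaddition of a nitrile imine to a carbonyl group.

Now the two molecules one at a time. The nitrile imine `C[N-:8][N+:2]#[C:9]c1ccc(OC)cc1` has its reacting unit running C9, N2, N8: a triple bond is drawn between C9 and N2, a single bond between N2 and N8, with a formal plus charge on N2 and a formal minus charge on N8. The partner `[CH2:7]=[O:1]` is formaldehyde, with a double bond between C7 and O1 and no other heavy atom.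

Reading across to the product `COc1ccc([C:9]2=[N:2][N:8](C)[CH2:7][O:1]2)cc1`, two bonds form. C9-O1 forms, joining the carbon end of the nitrile imine to the oxygen of formaldehyde. N8-C7 forms, joining the nitrogen end to the methylene carbon. C9-N2 drops from the drawn triple bond to a double bond, and O1-C7 drops to a single bond. The bond between N2 and N8 is drawn single on both sides. No atom leaves either molecule, and both formal charges are gone from the product as drawn.

Checking each atom in the product: C9 keeps its aryl ring and now has a double bond to N2 and a single bond to O1. N8 has three single bonds, to N2, to its methyl group and to C7. C7 keeps its two hydrogens and stands between N8 and O1. The product's ring, as drawn, runs C9, N2, N8, C7, O1 and back to C9, with the aryl ring outside it on C9 and the methyl group outside it on N8.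

At the saddle point the reacting atoms form a ring of five atoms. A bond's progress is the share made of its change in Wiberg bond order from end to end of the path; the energies, electronic, in the gas phase, at B3LYP-D3(BJ)/def2-SVP, count from the complex of the two partners. This step's barrier is 5.6 kcal/mol and its reaction energy -49.3 kcal/mol. The saddle point has C9-O1 at 2.25 Å (bond order 0.18) and N8-C7 at 2.08 Å (bond order 0.36). At the saddle point the two forming bonds have come 25% of their way on the mean; its class, 54 steps computed alike, has a median of 26%, with eight of ten from 25% to 29%: this step lies at the lower edge of that span, within a point of its end. Of these steps the half with a reaction energy of -42.9 kcal/mol or under has its saddle points at a median of 26%, the other half at 27%: within a point of each other: in this class the two halves do not part; this step is of the more downhill half. Beside two other classes computed alike, from the most downhill on, each with its median reaction energy and the median of how far the bonds have come at its saddle points: this step's own class, 54 steps: -42.9 kcal/mol, 26%; 470 steps of the kind a 1,3-dipolar cycloaddition of an azide to an alkene: -20.4 kcal/mol, 35%; 81 steps of the kind a four-centre beta-elimination of a 2-substituted ethylsilane: -6.6 kcal/mol, 54%. In this step's class the bonds have come within 3 points of the class's median in eight of ten or more of the steps: so much to allow for on a next step of the class. For steps of this kind the more reliable ωB97M-V/def2-TZVP puts the reaction energy about 8 kcal/mol lower than B3LYP-D3(BJ)/def2-SVP does, which would make it about -57 kcal/mol for this step. At ωB97M-V/def2-TZVP the median reaction energy for this step's class would be about -51 kcal/mol in place of -42.9 kcal/mol.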